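`C[Si:3](C)(C)[C@H:2]1[CH:8]=[CH:5][CH:9]=[C:4]1c1ncco1`

I start with what is drawn. A trimethylsilyl group sits on C2, and C2 also carries a hydrogen. An oxazole ring sits on C4. C2 and C4 are direct neighbours. The carbocycle has five atoms. The other three ring carbons, C8, C5 and C9, each carry one hydrogen. The drawn double bonds are C5-C8 and C4-C9. I write the step out: `C[Si:3](C)(C)[C@H:2]1[CH:8]=[CH:5][CH:9]=[C:4]1c1ncco1>>C[Si:3](C)(C)[C@@:4]1(c2ncco2)[CH:2]=[CH:8][CH:5]=[CH:9]1`. As drawn, from left to right, this step is a [1,5]-sigmatropic shift of a silyl group around a cyclopentadiene ring.

Now I read the bonds. Si3-C4 forms. Si3-C2 breaks. C2-C8 rises to a double bond, and so does C9-C5. C4-C9 drops to a single bond, and so does C5-C8. On the right-hand side, C4 carries both the silicon and the oxazole ring, and C2 is a ring carbon with one hydrogen.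

What would someone say from these structures alone? The forecaster reasoned that the silicon could bridge C2 and C4 in a single transition state. It thought that long, easily stretched bonds to silicon should make this shift easier than a hydrogen shift. It expected the transition state to lie near the centre of the path. It reasoned that the breaking at C2 and the making at C4 would run in step. It concluded that the path would have one stage and no intermediate.

I fix my terms before I walk the path. Unless something else is named, an energy here is an electronic energy at B3LYP-D3(BJ)/def2-SVP in the gas phase, and a barrier is counted from the minimum at the reactant end of the path. Also, by bond order is meant the Wiberg bond order in the IAO basis, by charge the IAO charge.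

I watch Si3-C4 and Si3-C2. At 27% of the stretch of the path in which the bonds change the electronic energy at B3LYP-D3(BJ)/def2-SVP in the gas phase is 11.7 kcal/mol above the minimum at the reactant end of the path, with Si3-C4 at 2.48 Å (bond order 0.12), Si3-C2 at 2.05 Å (0.61).

Where does the transition state lie? The transition state comes at 54% of the stretch of the path in which the bonds change. As for its place, the blind forecast that the transition state would be central holds: judged by how far the bond changes have come, the transition state is central.

How high is the saddle? The calculation finds a barrier of 16.8 kcal/mol in electronic energy above the minimum at the reactant end of the path at B3LYP-D3(BJ)/def2-SVP in the gas phase. Right beside it stands a barrier of 14.0 kcal/mol in electronic energy above the minimum at the reactant end of the path at ωB97M-V/def2-TZVP//B3LYP-D3(BJ)/def2-SVP in the gas phase. On the height, the blind forecast of 15.0 kcal/mol for the barrier in electronic energy above the minimum at the reactant end of the path at B3LYP-D3(BJ)/def2-SVP in the gas phase lies 1.8 kcal/mol under the calculated value and counts as a hit.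

Do Si3-C2 and Si3-C4 change together or one after the other? The blind forecast that the two bonds would change together along the path holds: along the path Si3-C2 and Si3-C4 change together. The forecast that the path would run in one stage holds: the path runs in one stage.

I go on along the path. My eyes stay on Si3-C4 and Si3-C2. At 98% of the stretch of the path in which the bonds change the electronic energy at B3LYP-D3(BJ)/def2-SVP in the gas phase is 9.1 kcal/mol above the minimum at the reactant end of the path, with Si3-C4 at 2.01 Å (bond order 0.62), Si3-C2 at 2.62 Å (0.07). Between reactant and product the calculation has a 7.3 kcal/mol reaction energy in electronic energy between the minima at the two ends of the path at B3LYP-D3(BJ)/def2-SVP in the gas phase.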